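For the step `N#CC[N:3]=[N+:1]=[N-:7].C[Si](C)(C)CC[C:6]#[CH:4]>>C[Si](C)(C)CC[c:6]1[n:3](CC#N)[n:1][n:7][cH:4]1`, how high is the barrier, how long are the two forming bonds at the transition state, and what character does that transition state have?

The forecaster could see the structures, the bonds that change, the level and the medium, and it could see no number of the calculation. As drawn, from left to right, this step is a 1,3-dipolar cycloaddition of an azide to an alkyne. Partner A is `N#CC[N:3]=[N+:1]=[N-:7]`, which bears N1, N3 and N7, and partner B is `[CH:4]#[C:6]CC[Si](C)(C)C`, which bears C4 and C6. Partner A carries the cyanomethyl group on N3, and N7 is its terminal nitrogen. N1 is the central nitrogen, joined to both N3 and N7. Partner B carries a chain ending in a trimethylsilyl group on C6, and C4 is its terminal carbon, bearing hydrogen. Two bonds form, N3-C6 and N7-C4. The product has a five-membered ring of three nitrogens and two carbons.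

The forecaster reasoned that the orientation as drawn would bring the two substituted atoms together, and it expected a barrier a little raised for that reason. Both new bonds were expected to be long at the transition state. The forecaster expected N7-C4 to be the shorter, since it thought N7 the more electrophilic end of the azide and C4 the more accessible and more nucleophilic end of the alkyne. N3-C6 should be the longer bond, since the cyanomethyl group and the alkyl chain would meet there. The forecaster pictured both partners as only slightly bent and concluded that the transition state would be central.

Now to the calculation, which starts from the path itself. The path runs in one stage, and its saddle point has a single imaginary frequency of 398i cm-1. The optimised structure there has N3-C6 measuring 2.30 Å at the transition state. On this distance, the forecast of 2.28 Å for N3-C6 came out 0.02 Å too short, which counts as a hit. For the other new bond the same structure shows N7-C4 measuring 2.08 Å. The forecast of 2.14 Å for N7-C4 came out 0.06 Å too long, which counts as a hit. The finished ring then has N3-C6 measuring 1.37 Å at the product end of the path and N7-C4 measuring 1.36 Å.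

How far have the bonds come at the saddle point? Charges are IAO charges and bond orders are Wiberg bond orders in the IAO basis, at B3LYP-D3(BJ)/def2-SVP. The forming bonds stand at a bond order of 0.22 for N3-C6 at the transition state and a bond order of 0.35 for N7-C4. Inside the two partners the same geometry carries a bond order of 2.08 for N1-N7 and a bond order of 2.52 for C6-C4. Set against the whole path, N3-C6 has made 18% of its change in bond order, and N7-C4 has made 26% of its change in bond order. The two forming bonds have made 22% of their change in bond order on average. The blind forecast that the transition state would be central does not hold: this is an early transition state.

The energetics remain. The level is ωB97M-V/def2-TZVP//B3LYP-D3(BJ)/def2-SVP in the gas phase, the energies are given in electronic energy with zero-point energy and a barrier is counted from the complex of the two partners, unless something else is named. Over the whole step the calculation reaches a reaction energy that comes to -65.3 kcal/mol in electronic energy with zero-point energy between the minima at the two ends of the path at ωB97M-V/def2-TZVP//B3LYP-D3(BJ)/def2-SVP in the gas phase. The frontier orbitals of the two partners are the next thing to look at. Between them, the gap from the HOMO of partner B to the LUMO of partner A at B3LYP-D3(BJ)/def2-SVP, 5.6 eV, is smaller than the gap from the HOMO of partner A to the LUMO of partner B at B3LYP-D3(BJ)/def2-SVP, 8.8 eV. The charges at the saddle point are the next question. Partner B has given up 0.10 e of charge at the transition state, and partner A has taken up 0.10 e of charge at the transition state.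

What does it cost to bring the two partners into the geometry of the saddle point? For the two partners, the electronic distortion energy of partner B at B3LYP-D3(BJ)/def2-SVP in the gas phase, 7.8 kcal/mol, is smaller than that of partner A, 20.3 kcal/mol. Against these costs stands an electronic interaction energy of -17.9 kcal/mol between the two distorted partners at the transition state at B3LYP-D3(BJ)/def2-SVP in the gas phase. The 20.3 kcal/mol of electronic energy to distort partner A, the 7.8 kcal/mol of electronic energy to distort partner B and the electronic interaction energy of -17.9 kcal/mol between them add up to the barrier of 10.2 kcal/mol in electronic energy above the separated molecules at B3LYP-D3(BJ)/def2-SVP in the gas phase. The answer to the question of height is a barrier that comes to 22.9 kcal/mol in electronic energy with zero-point energy above the complex of the two partners at ωB97M-V/def2-TZVP//B3LYP-D3(BJ)/def2-SVP in the gas phase. The blind forecast of 26.5 kcal/mol for the barrier in electronic energy with zero-point energy above the complex of the two partners at ωB97M-V/def2-TZVP//B3LYP-D3(BJ)/def2-SVP in the gas phase came out 3.6 kcal/mol too high.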